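Read off the drawing, `[CH2:3]=[CH:9][CH2:7][O:2][CH:8]=[CH2:4]` is an allyl group and a vinyl group joined through one oxygen, O2. On the vinyl side O2 is bonded to C8, and C8 is double-bonded to the methylene end C4. On the allyl side O2 is bonded to C7, then come C9 and the methylene end C3. The labelled reaction is `[CH2:3]=[CH:9][CH2:7][O:2][CH:8]=[CH2:4]>>[CH2:3]([CH:9]=[CH2:7])[CH2:4][CH:8]=[O:2]`. C4-C3 forms and O2-C7 breaks, and the reacting atoms make a ring of six atoms at the transition state, a chair in both members. C8-O2 and C7-C9 rise to double bonds, C4-C8 and C3-C9 drop to single bonds, and the product is `C=CCCC=O`.

The second member, `[CH2:3]=[CH:9][CH2:7][O:2][C:8](=[CH2:4])Cl`, has a chloro group on C8 in place of the hydrogen, and it ends as `[CH2:7]=[CH:9][CH2:3][CH2:4][C:8](=[O:2])Cl`. C8 itself takes part in neither the new bond nor the broken one. It sits between O2 and C4, next to one atom of each of these bonds, and it ends as the carbonyl carbon.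

The forecaster pictured a transition state in which the piece made of O2, C8 and C4 would carry some positive character, with C8 expected to bear the heaviest share. It reasoned that the lone pairs of the chloro group would help such a centre, and that this help should count for less in the starting ether. The pull of chlorine through the single bond was thought to cancel between reactant and transition state. The forecaster expected the chloro member to have the lower barrier, by a modest margin.

A word on conventions: energies are given in electronic energy at ωB97M-V/def2-TZVP//B3LYP-D3(BJ)/def2-SVP in the gas phase, unless something else is named, and a barrier is counted from the reactant at its lowest located minimum. On the direction, the blind forecast that the chloro member would have the lower barrier holds: the barrier in electronic energy above the reactant at its lowest located minimum at ωB97M-V/def2-TZVP//B3LYP-D3(BJ)/def2-SVP in the gas phase for the hydrogen member, 33.4 kcal/mol, is higher than that for the chloro member, 22.5 kcal/mol. For the size of the gap, the blind forecast of 1.5 kcal/mol for the gap by which the chloro member would lie below the other, both barriers taken in electronic energy above the reactant at its lowest located minimum at ωB97M-V/def2-TZVP//B3LYP-D3(BJ)/def2-SVP in the gas phase, came out 9.4 kcal/mol too small. Set side by side, the barrier in electronic energy above the reactant at its lowest located minimum at ωB97M-V/def2-TZVP//B3LYP-D3(BJ)/def2-SVP in the gas phase of the chloro member lies 10.9 kcal/mol below that of the hydrogen member.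

Now the two transition states, bond by bond. The chloro group stands next to C4. The bond to ask about at this point is C4-C3. In the optimised structures, C4-C3 at the transition state of the hydrogen member, 2.34 Å, is shorter than that bond at the transition state of the chloro member, 2.46 Å. For what comes next, the bond orders are of Wiberg's kind, in the IAO basis, at B3LYP-D3(BJ)/def2-SVP. By that count, the share of its change in bond order that C4-C3 has made at the transition state of the hydrogen member, 32%, is larger than that at the transition state of the chloro member, 26%. The other bond to look at is O2-C7, on the far side of C8. Here the two members are about the same in the O2-C7 distance and the share of its change in bond order that O2-C7 has made, all at the transition state. Within each member the two bonds can be weighed against one another: O2-C7 is further along than C4-C3 at the transition state of the hydrogen member, and at the transition state of the chloro member, O2-C7 is further along than C4-C3.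

Where each step ends is the next thing to look at, and the reaction energy in electronic energy between the separate, relaxed molecules of the two sides at ωB97M-V/def2-TZVP//B3LYP-D3(BJ)/def2-SVP in the gas phase for the chloro member, -30.1 kcal/mol, is lower than that for the hydrogen member, -17.5 kcal/mol.

Which C4-C3 distance goes with the lower barrier in this pair?

In this pair the lower barrier in electronic energy above the reactant at its lowest located minimum at ωB97M-V/def2-TZVP//B3LYP-D3(BJ)/def2-SVP in the gas phase goes with the longer C4-C3 distance at the transition state.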